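The bond to be made in `C[C:6](/[CH:3]=[C:4](/c1cccc(Cl)c1)[CH:2]=[CH2:5])=[C:7]=O>>C[C:6]1=[CH:3][C:4](c2cccc(Cl)c2)=[CH:2][CH2:5][C:7]1=O` is C7-C5, and the drawing shows no bond that breaks outright. C7 is the central carbon of the ketene unit and keeps its oxygen throughout; C5 is the methylene end of the chain. C6-C3 rises to a double bond, and C4-C2 rises to a double bond. C7-C6 drops to a single bond, C3-C4 drops to a single bond, and C2-C5 drops to a single bond. The atoms C7, C6, C3, C4, C2 and C5 end up in one ring of six, with the methyl group on C6 and the chlorophenyl ring on C4.

As drawn, from left to right, this step is a six-electron ring closure of a dienylketene to a cyclohexa-2,4-dienone.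

How high does the path climb between these two structures, and is that height one number or several? What follows is electronic energy at ωB97M-V/def2-TZVP on geometries from B3LYP-D3(BJ)/def2-SVP in the gas phase wherever nothing else is named, with each barrier counted from the minimum at the reactant end of the path. The closure meets a barrier of 10.0 kcal/mol in electronic energy above the minimum at the reactant end of the path at ωB97M-V/def2-TZVP//B3LYP-D3(BJ)/def2-SVP in the gas phase.

What becomes of that figure when the energy is of another kind? The calculation next offers a barrier of 9.6 kcal/mol in electronic energy with zero-point energy above the minimum at the reactant end of the path at ωB97M-V/def2-TZVP//B3LYP-D3(BJ)/def2-SVP in the gas phase. Enthalpy brings a barrier of 9.0 kcal/mol in enthalpy above the minimum at the reactant end of the path at ωB97M-V/def2-TZVP//B3LYP-D3(BJ)/def2-SVP in the gas phase. Free energy comes as a barrier of 10.7 kcal/mol in free energy (harmonic, 1 atm) above the minimum at the reactant end of the path at ωB97M-V/def2-TZVP//B3LYP-D3(BJ)/def2-SVP in the gas phase. With the low modes treated separately, the saddle point carries a barrier of 10.4 kcal/mol in free energy (low modes after Grimme, 1 atm) above the minimum at the reactant end of the path at ωB97M-V/def2-TZVP//B3LYP-D3(BJ)/def2-SVP in the gas phase. The standard state of a free energy for a dissolved species is the fixed reference concentration at which that species is counted, in place of a reference pressure. With that reference, the two free energies appear as a barrier of 10.7 kcal/mol in free energy (harmonic, 1 M) above the minimum at the reactant end of the path at ωB97M-V/def2-TZVP//B3LYP-D3(BJ)/def2-SVP in the gas phase and a barrier of 10.4 kcal/mol in free energy (low modes after Grimme, 1 M) above the minimum at the reactant end of the path at ωB97M-V/def2-TZVP//B3LYP-D3(BJ)/def2-SVP in the gas phase.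

Does the figure depend on the method applied to fixed structures? Keeping the structures of the saddle point and of the minima on both sides as B3LYP-D3(BJ)/def2-SVP gave them, the barrier in electronic energy above the minimum at the reactant end of the path in the gas phase is 6.3 kcal/mol at B3LYP-D3(BJ)/def2-SVP, 6.7 kcal/mol at B3LYP/6-31G(d), 9.0 kcal/mol at M06-2X/6-31G(d) and 10.0 kcal/mol at ωB97M-V/def2-TZVP. Two of these levels can be set directly beside the level that produced the geometries. Set against B3LYP-D3(BJ)/def2-SVP, B3LYP/6-31G(d)//B3LYP-D3(BJ)/def2-SVP moves the barrier, counted from the minimum at the reactant end of the path, by 0.3 kcal/mol, which counts as about the same, both in electronic energy in the gas phase. Set against B3LYP-D3(BJ)/def2-SVP, M06-2X/6-31G(d)//B3LYP-D3(BJ)/def2-SVP raises the barrier, counted from the minimum at the reactant end of the path, by 2.7 kcal/mol, both in electronic energy in the gas phase.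

Does a surrounding medium shift the saddle point relative to the reactant end? Four continuum treatments answer this, two for each of two solvents. Going from the gas phase to a conductor-like polarizable continuum model of acetonitrile at B3LYP-D3(BJ)/def2-SVP, in electronic energy, moves the barrier, counted from the minimum at the reactant end of the path, by 0.4 kcal/mol, which counts as about the same. Going from the gas phase to the SMD (solvation model based on density) continuum model of acetonitrile at B3LYP-D3(BJ)/def2-SVP, in electronic energy, moves the barrier, counted from the minimum at the reactant end of the path, by 0.7 kcal/mol, which counts as about the same. The second solvent comes next. Going from the gas phase to a conductor-like polarizable continuum model of toluene at B3LYP-D3(BJ)/def2-SVP, in electronic energy, moves the barrier, counted from the minimum at the reactant end of the path, by 0.2 kcal/mol, which counts as about the same. Going from the gas phase to the SMD (solvation model based on density) continuum model of toluene at B3LYP-D3(BJ)/def2-SVP, in electronic energy, moves the barrier, counted from the minimum at the reactant end of the path, by 0.4 kcal/mol, which counts as about the same.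

Where does the step lead once the ring is closed? The closure shows a reaction energy of -33.1 kcal/mol in electronic energy between the minima at the two ends of the path at B3LYP-D3(BJ)/def2-SVP in the gas phase. The step has a reaction energy of -33.5 kcal/mol in electronic energy between the minima at the two ends of the path at ωB97M-V/def2-TZVP//B3LYP-D3(BJ)/def2-SVP in the gas phase.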